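On seeing `COCc1ccc(/[C:2](=[N:7]\C)[N:8]=[N+:6]=[N-:3])cc1>>COCc1ccc(-[c:2]2[n:7](C)[n:3][n:6][n:8]2)cc1`, the forecaster thought of the imine nitrogen N7 reaching with its lone pair for the terminal azide nitrogen N3. The step drawn here, read from left to right, is an azide-tetrazole ring closure.

Let us read the drawing slowly and keep the atoms in view. C2 carries the aryl ring, a double bond to N7 and a single bond to N8. N7 bears a methyl group. The azide chain runs from N8 through N6 to N3, and N3 is its free end. The aryl ring has a methoxymethyl group para to C2. N7-N3 is the one new bond that the drawing asks for. The drawn product has a five-membered ring of one carbon and four nitrogens.

What would such a closure cost? The forecaster pictured the azide swinging its end toward the imine. The forecaster expected the main expense to lie in bending the azide and rotating its arm into place. It reasoned that the closed ring would be strongly stabilised and that the step would release a good deal of energy. That release should push the saddle point toward the reactant side of the coordinate. The forecaster concluded that the transition state would be early. The new N7-N3 bond should then still be long at that point, with the azide only partly bent.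

We leave the forecast there, pick up a fresh marker and begin with the saddle point itself. The optimised structure has a single imaginary frequency of 283i cm-1, and the path runs in one stage.

Let us take the new bond at its final state. The closed ring holds an N7-N3 distance of 1.35 Å at the product end of the path. Walking back along the path to the saddle point, we find an N7-N3 distance of 2.20 Å at the transition state. The forecast of 2.05 Å for N7-N3 is 0.15 Å shorter than the calculated value and counts as a hit.

How far have the bonds come at that point? As our yardstick, the charges are IAO charges and the bond orders are of Wiberg's kind, in the IAO basis, at B3LYP-D3(BJ)/def2-SVP. For the new bond we write down an N7-N3 bond order of 0.32 at the transition state. The other three bonds on our list carry a C2-N8 bond order of 1.08, an N7-C2 bond order of 1.74 and an N6-N3 bond order of 2.21. N7-N3 stands at 23% of its change in bond order. The blind forecast that the transition state would be early holds: the saddle point is early.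

Now the two atoms that meet. N7 has a charge of -0.32 e on N7 at the reactant end of the path, and the saddle point gives it a charge of -0.25 e on N7 at the transition state. At the free end of the chain, we read a charge of -0.13 e on N3 at the reactant end of the path and then a charge of -0.08 e on N3 at the transition state.

Last come the energies, and we write our convention in the corner of the board. By that convention, barriers are counted from the minimum at the reactant end of the path; unless something else is named they are given in electronic energy, in the gas phase, at ωB97M-V/def2-TZVP//B3LYP-D3(BJ)/def2-SVP. For the whole step the calculation arrives at a reaction energy of -23.6 kcal/mol in electronic energy between the minima at the two ends of the path at ωB97M-V/def2-TZVP//B3LYP-D3(BJ)/def2-SVP in the gas phase. For the climb to the saddle point we write a barrier in electronic energy above the minimum at the reactant end of the path at ωB97M-V/def2-TZVP//B3LYP-D3(BJ)/def2-SVP in the gas phase that comes to 13.7 kcal/mol. The blind forecast of 20.0 kcal/mol for the barrier in electronic energy above the minimum at the reactant end of the path at ωB97M-V/def2-TZVP//B3LYP-D3(BJ)/def2-SVP in the gas phase lies 6.3 kcal/mol over the calculated value.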